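`CC(C)/[CH:5]=[S+:2]/[O-:3].Fc1ccccc1[C:7]#[CH:1]`

Groups first. C5 carries one hydrogen and an isopropyl group, and it is double-bonded to S2. S2 carries O3, with the formal positive charge drawn on S2 and the formal negative charge on O3. As drawn, the isopropyl group stands trans to O3 across the carbon-sulfur double bond. That makes `CC(C)/[CH:5]=[S+:2]/[O-:3]` a three-atom chain, C5, S2, O3, with its substituent at the carbon end only.

The other molecule, `[CH:1]#[C:7]c1ccccc1F`, is an aryl-substituted acetylene. C1 is the terminal carbon of the triple bond and bears one hydrogen. C7 is the inner carbon and bears a phenyl ring, with fluorine on the ring carbon next to the point of attachment.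

The whole change, with labels: `CC(C)/[CH:5]=[S+:2]/[O-:3].Fc1ccccc1[C:7]#[CH:1]>>CC(C)[C@H:5]1[S:2][O:3][C:7](c2ccccc2F)=[CH:1]1`.

The two ends of the three-atom chain close onto the two carbons of the triple bond: C5-C1 forms and O3-C7 forms, C5-S2 drops to a single bond, and C1-C7 drops to a double bond. S2-O3 is drawn as a single bond on both sides of the arrow, and the formal charges are gone on the product side.

The product is `CC(C)[C@@H:5]1[CH:1]=[C:7](c2ccccc2F)[O:3][S:2]1`, a five-membered ring that runs C5, S2, O3, C7, C1 and back to C5. Where everything ends up: the isopropyl group stays on C5, which keeps its hydrogen and is drawn as a stereocentre in the ring. The fluorophenyl group stays on C7, now a ring carbon with O3 as a neighbour. C1 keeps its hydrogen and is the other carbon of the one ring double bond. S2 sits between C5 and O3 and bears no substituent, and the fluorine stays where it was on the phenyl ring.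

44 reactions that we have computed ourselves make up a card of this reaction's class: each, as drawn, a 1,3-dipolar cycloaddition of a sulfine (a thiocarbonyl oxide) to an alkyne, each with a path that joins its two ends; all of them are computed here along the path that bonds the substituted carbon of the alkyne to the oxygen end of the dipole, and vary in the group trans to the oxygen on the thiocarbonyl S-oxide's hydrogen-bearing carbon and in the group on the triple bond; of this reaction the same holds, and the card was counted without it. Energies are electronic energies at ωB97M-V/def2-TZVP//B3LYP-D3(BJ)/def2-SVP in the gas phase; a barrier counts from the separated molecules. Eight of ten barriers of the card lie between 15.9 kcal/mol and 20.4 kcal/mol; the median, 17.9 kcal/mol, is the estimate for this reaction. The card's test on itself: each member is left out in turn and given the median of the others; the mean absolute error is 1.3 kcal/mol, and 75% of the estimates lie within two kcal/mol. This reaction's calculated barrier is 20.6 kcal/mol. Against the card's middle eight tenths this barrier lies over the span's upper end. The estimate missed by 2.7 kcal/mol, too low; that is larger than the card's mean error of 1.3 kcal/mol. At the saddle point, for C5-C1 the card's middle eight tenths run from 2.06 Å to 2.24 Å; the median of all, 2.10 Å, is the estimate; the calculated length, 2.05 Å, lies 0.05 Å from it; for O3-C7 the card's middle eight tenths run from 2.13 Å to 2.42 Å; the median of all, 2.36 Å, is the estimate; the calculated length, 2.56 Å, lies 0.20 Å from it. Which of the two forming bonds is the longer, the estimate has right: O3-C7. Judged by how far the bond changes have come, the transition state is early.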